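`CS[C:7]1=[CH:1][C@:11]2(Cl)[C:2](=O)[O:9][C@H:6]1[CH:3]=[CH:4]2>>O=[C:2]=[O:9].CS[c:7]1[cH:6][cH:3][cH:4][c:11](Cl)[cH:1]1`

`CO[C@@:11]12[CH:4]=[CH:3][C@@H:6]([O:9][C:2]1=O)[C:7](SC)=[CH:1]2>>CO[c:11]1[cH:4][cH:3][cH:6][c:7](SC)[cH:1]1.O=[C:2]=[O:9]`

The two reactions drawn here belong to one class: read from left to right, each is a retro-Diels-Alder loss of carbon dioxide from the bicyclic adduct of a 2-pyrone and an alkyne.

The chloro member and the methoxy member share one skeleton: a six-membered carbocycle with two carbon-carbon double bonds, spanned by a bridge of one carbonyl carbon and one ring oxygen. The bridgehead atoms are C11 and C6. C11 is bonded to the carbonyl carbon C2, and C6 is bonded to the ring oxygen O9. The drawn double bonds of the carbocycle are C1-C7 and C3-C4, and a methylsulfanyl group stands on C7 in both members. Each reaction breaks two bonds, C11-C2 and C6-O9, and the drawing shows no new bond between atoms that were apart. O9-C2 rises to a double bond, and the bridge departs as carbon dioxide. The six carbons left behind make up a benzene ring, in which C1 stands between C7 and C11. The one group that differs stands on C11: the chloro member has a chlorine atom there, and the methoxy member has a methoxy group. This group therefore sits directly on a reacting atom, at one end of the breaking bond C11-C2. The benzene product is `CSc1cccc(Cl)c1` for the chloro member and `COc1cccc(SC)c1` for the methoxy member.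

At 1.0 kcal/mol or less a gap counts as too close to call; the zero of both barriers is the reactant at its lowest located minimum; the energies at both levels rest on the geometries optimised at B3LYP-D3(BJ)/def2-SVP; all barriers here are electronic energies in the gas phase.

At B3LYP-D3(BJ)/def2-SVP the calculation gives 16.1 kcal/mol for the chloro member and 14.6 kcal/mol for the methoxy member; the gap is 1.5 kcal/mol, and the lower barrier is the methoxy member's.

For the chloro member the barrier at ωB97M-V/def2-TZVP is 21.1 kcal/mol, for the methoxy member it is 19.8 kcal/mol: the methoxy member has the lower barrier, by 1.3 kcal/mol.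

From B3LYP-D3(BJ)/def2-SVP to ωB97M-V/def2-TZVP the chloro member's barrier moves by +5.0 kcal/mol and the methoxy member's by +5.2 kcal/mol: the gap (the methoxy member's barrier less the chloro member's) goes from -1.5 kcal/mol to -1.3 kcal/mol and so moves by 0.2 kcal/mol.

Among 329 counted pairs that 247 reactions of the class form, the median size of a barrier's move is 4.9 kcal/mol, that of a gap's move 0.2 kcal/mol; 0.4 kcal/mol or less is the move of eight gaps in ten; the order that is called at B3LYP-D3(BJ)/def2-SVP, in 129 pairs, stands at ωB97M-V/def2-TZVP in 118, is turned round in none and is too close to call in 11; this pair is one of those counted.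

Where a further pair of the class comes in, the estimate of the gap at ωB97M-V/def2-TZVP is the gap at B3LYP-D3(BJ)/def2-SVP, to within 0.4 kcal/mol in eight cases of ten; a single barrier is another matter: its median move, 4.9 kcal/mol, is at least twice the gap's, 0.2 kcal/mol; none of these numbers says how accurate either level is.

For this pair the gap's move is 0.2 kcal/mol: within the 0.4 kcal/mol that covers eight cases of ten; and the order stands: the lower barrier is the methoxy member's at B3LYP-D3(BJ)/def2-SVP and at ωB97M-V/def2-TZVP.

How often such an estimate holds was counted on some computed cases of the class; for further cases it may hold less often.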